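`C[CH2:4][OH:7].COC[C:1](c1ncco1)=[O:5]`

What happens to the barrier for hydrogen transfer from ethanol to this ketone when the ring on C1 is oxazol-2-yl in place of 4-bromophenyl?

Good question, and we can begin with the drawing. Here is the oxazol-2-yl reaction: `C[CH2:4][OH:7].COC[C:1](c1ncco1)=[O:5]>>C[CH:4]=[O:7].COC[C@H:1](c1ncco1)[OH:5]`. C1 is the carbonyl carbon, and it carries O5, a methoxymethyl arm and the ring. In ethanol, C4 carries H4, O7 and a methyl group, and O7 carries H7. The other member starts from the ketone `COC[C:1](=[O:5])c1ccc(Br)cc1` and the same ethanol. Read across the arrow: H4-C1 and H7-O5 form, while H4-C4 and O7-H7 break. C4-O7 rises to a double bond, and C1-O5 drops to a single bond.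

The one change sits directly on C1, an atom that gains a bond. In the oxazol-2-yl member, C1 is joined to the ring carbon that lies between the ring nitrogen and the ring oxygen. In the 4-bromophenyl member, C1 is joined to a benzene ring with bromine at the opposite position.

From the structures alone, the forecaster reasoned that the 4-bromophenyl ring would feed electrons into the carbonyl and leave C1 a reluctant hydride acceptor. It reasoned that the two electronegative ring atoms beside the oxazole carbon would strongly activate the carbonyl. The forecaster expected the oxazol-2-yl member to have the lower barrier, and it expected the gap to be moderate.

For the energies, unless something else is named, barriers are counted from the separated molecules and given in electronic energy, in the gas phase, at ωB97M-V/def2-TZVP//B3LYP-D3(BJ)/def2-SVP. As to the ordering of the two members, the blind forecast that the oxazol-2-yl member would have the lower barrier holds: the barrier in electronic energy above the separated molecules at ωB97M-V/def2-TZVP//B3LYP-D3(BJ)/def2-SVP in the gas phase for the 4-bromophenyl member, 29.7 kcal/mol, is higher than that for the oxazol-2-yl member, 28.2 kcal/mol. The blind forecast of 2.5 kcal/mol for the gap by which the oxazol-2-yl member would lie below the other, both barriers taken in electronic energy above the separated molecules at ωB97M-V/def2-TZVP//B3LYP-D3(BJ)/def2-SVP in the gas phase, came out 1.0 kcal/mol too large, which counts as a hit. With oxazol-2-yl on C1 in place of 4-bromophenyl, the barrier in electronic energy above the separated molecules at ωB97M-V/def2-TZVP//B3LYP-D3(BJ)/def2-SVP in the gas phase of the oxazol-2-yl member lies 1.5 kcal/mol below that of the 4-bromophenyl member.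

Now let us look at each transition state. To compare the bonds, note that the bond orders are of Wiberg's kind, in the IAO basis, at B3LYP-D3(BJ)/def2-SVP. The oxazol-2-yl member has lengths of 1.34 Å for H4-C1 and 1.20 Å for H7-O5 and 1.34 Å for H4-C4 and 1.18 Å for O7-H7 at the transition state of the oxazol-2-yl member. The 4-bromophenyl member has lengths of 1.35 Å for H4-C1 and 1.16 Å for H7-O5 and 1.34 Å for H4-C4 and 1.22 Å for O7-H7 at the transition state of the 4-bromophenyl member.

The ring stands on C1. The bonds to ask about next are those of H4, the atom that lands on C1. The two members are about the same in the H4-C1 distance, the H4-C4 distance, the mean share of their change in bond order that the four forming and breaking bonds have made and the synchronicity, all at the transition state. Then comes H7, passing from O7 to O5. H7-O5 at the transition state of the 4-bromophenyl member, 1.16 Å, is shorter than that bond at the transition state of the oxazol-2-yl member, 1.20 Å, and O7-H7 at the transition state of the 4-bromophenyl member, 1.22 Å, is longer than that bond at the transition state of the oxazol-2-yl member, 1.18 Å.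

Within each member, we can set the bonds against one another. H4-C1, H7-O5, H4-C4 and O7-H7 are about equally far along at the transition state of the oxazol-2-yl member. Turning to the 4-bromophenyl member, H7-O5 and O7-H7 are about equally far along at the transition state of the 4-bromophenyl member, and at the transition state of the 4-bromophenyl member, H4-C4 and H4-C1 are about equally far along. Along the path as a whole, the transition state is central in both members.

As to where the step ends, the reaction energy in electronic energy between the separate, relaxed molecules of the two sides at ωB97M-V/def2-TZVP//B3LYP-D3(BJ)/def2-SVP in the gas phase for the oxazol-2-yl member, -1.5 kcal/mol, is lower than that for the 4-bromophenyl member, -0.3 kcal/mol. One thing remains, the barriers at the level of the geometries: the barrier in electronic energy above the separated molecules at B3LYP-D3(BJ)/def2-SVP in the gas phase for the oxazol-2-yl member, 19.7 kcal/mol, is lower than that for the 4-bromophenyl member, 21.6 kcal/mol.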